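On the left of the arrow stand two molecules, on the right one: `Br[c:8]1[cH:4][cH:5]o[cH:1]1.O=C1C=C(F)C(=O)[CH:3]=[CH:7]1>>O=C1C=C(F)C(=O)[C@H:3]2[C@@H:1]3O[C@@H:5]([CH:4]=[C:8]3Br)[C@@H:7]12`. The step drawn here, read from left to right, is a Diels-Alder reaction.

Bromine sits on C8 of the furan, directly beside the reacting carbon C1, while C4, beside the other reacting carbon C5, carries a hydrogen. Both C1 and C5 are bonded to the ring oxygen, and each has one hydrogen. The second molecule is a benzoquinone with one fluorine on its ring, `O=C1[CH:7]=[CH:3]C(=O)C(F)=C1`. Its reacting carbons are C3 and C7, joined by a ring double bond, each with one hydrogen and each bonded to a carbonyl carbon. The fluorine sits on neither of them: its carbon is one atom beyond the carbonyl carbon bonded to C3, and the matching position beyond the carbonyl carbon bonded to C7 carries a hydrogen.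

Two bonds form in the step: C5-C7 joins one end of the furan's diene part to one quinone carbon, and C1-C3 joins the other end to the other. C3-C7 drops to a single bond. In the furan part, C5-C4 and C8-C1 each drop to a single bond, and C4-C8 rises to a double bond, which carries the bromine at C8. The product, `O=C1C(F)=CC(=O)[C@H:7]2[C@@H:3]1[C@@H:1]1O[C@H:5]2[CH:4]=[C:8]1Br`, is one molecule with a new six-membered carbon ring made of C1, C3, C7, C5, C4 and C8, bridged by the oxygen between C1 and C5. In the product drawing C1, C3, C5 and C7 are stereocentres.

Both reaction energies are differences between the separate, relaxed molecules of the two sides, product side less reactant side; throughout this class two molecules become one; everything here is at B3LYP-D3(BJ)/def2-SVP in the gas phase, the geometries and harmonic frequencies too. This step's reaction energy is -10.3 kcal/mol in electronic energy and -7.0 kcal/mol with zero-point energy: a correction of +3.3 kcal/mol. Joining two molecules into one turns part of their free motion into vibrations; each vibration holds zero-point energy even at absolute zero, and the product side carries more of that energy. Over all 22,029 computed steps in which two molecules become one, whatever their class, none larger than 28 non-hydrogen atoms, the median of the corrections is +4.5 kcal/mol and four in five fall between +3.4 kcal/mol and +5.6 kcal/mol; for a step whose class is not counted, that gives: electronic reaction energy plus 4.5 kcal/mol, margin 1.1 kcal/mol. That margin comes from the classes counted, most of them cycloadditions, and holds less often outside them. The 4,083 steps counted for this class have their median correction at +5.1 kcal/mol, and four in five of the corrections lie between +3.6 kcal/mol and +5.6 kcal/mol; the step told here stands under that range. For a further step of the class: add 5.1 kcal/mol to its electronic reaction energy to obtain the one with zero-point energy; margin 1.5 kcal/mol, that range's farthest reach from its median; the two margins come from how far the corrections scatter; the error of the level itself is in neither. On this step, by the count of molecules alone, -10.3 kcal/mol plus 4.5 kcal/mol gives -5.8 kcal/mol, 1.2 kcal/mol from the computed -7.0 kcal/mol: outside the count's margin of 1.1 kcal/mol. By the class's median, -10.3 kcal/mol plus 5.1 kcal/mol, the estimate for this step is -5.2 kcal/mol: a gap of 1.8 kcal/mol to the computed -7.0 kcal/mol, outside the class's margin of 1.5 kcal/mol; of the two the rule by the count of molecules lands nearer.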